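`C1CC1[N+:9](=[CH2:7])[O-:2].C[C:4](C(F)(F)F)=[O:6]`

The ring of atoms in which the bonds change has five members, O2, N9, C7, O6 and C4, and the reaction as drawn shows where each of them starts: `C1CC1[N+:9](=[CH2:7])[O-:2].C[C:4](C(F)(F)F)=[O:6]>>C[C@:4]1(C(F)(F)F)[O:2][N:9](C2CC2)[CH2:7][O:6]1`. As drawn, from left to right, this step is a 1,3-dipolar cycloaddition of a nitrone to a carbonyl group. The dipole is `[CH2:7]=[N+:9]([O-:2])C1CC1`, a nitrone: N9 bears the formal positive charge, O2 bears the formal negative charge, and C7 is a methylene end joined to N9 by a double bond. A cyclopropyl group stands on N9. The second molecule, `C[C:4](=[O:6])C(F)(F)F`, is a ketone with O6 as its carbonyl oxygen and C4 as its carbonyl carbon, and C4 carries a methyl group and a trifluoromethyl group. The product, `C[C@@:4]1(C(F)(F)F)[O:6][CH2:7][N:9](C2CC2)[O:2]1`, is a single neutral molecule built on the ring, which holds two oxygen atoms and one nitrogen atom. Two bonds form: C7-O6, from the methylene end of the nitrone to the carbonyl oxygen, and O2-C4, from the nitrone oxygen to the carbonyl carbon. C7-N9 drops to a single bond, and O6-C4 drops to a single bond. What is gone on the product side is these two double bonds and the formal charges on N9 and O2. C4 is a stereocentre on the product side, and the drawing gives it one defined configuration. Both reaction energies are differences between the separate, relaxed molecules of the two sides, product side less reactant side; in this class two molecules become one; a single level serves throughout, B3LYP-D3(BJ)/def2-SVP in the gas phase, for geometries and harmonic frequencies too. The correction of this step is +3.9 kcal/mol: its reaction energy is -22.5 kcal/mol in electronic energy and -18.6 kcal/mol with zero-point energy. Joining two molecules into one turns part of their free motion into vibrations; each vibration holds zero-point energy even at absolute zero, and the product side carries more of that energy. Across all classes, over 22,029 computed steps in which two molecules become one (none larger than 28 non-hydrogen atoms), around a median of +4.5 kcal/mol, four in five of the corrections lie from +3.4 kcal/mol to +5.6 kcal/mol; for a step whose class is not counted, that gives: electronic reaction energy plus 4.5 kcal/mol, margin 1.1 kcal/mol. That margin comes from the classes counted, most of them cycloadditions, and holds less often outside them. Counting this class alone, 36 steps give a median correction of +3.9 kcal/mol, four in five between +3.4 kcal/mol and +4.5 kcal/mol; this step's own correction lies inside that range. With the class known, add 3.9 kcal/mol to a further step's electronic reaction energy to get the one with zero-point energy, with a margin of 0.6 kcal/mol (how far that range reaches from its median); the margins told here describe the correction's spread, not the reaction energy's accuracy. Worked on this step, the rule by the count of molecules gives -18.0 kcal/mol; computed: -18.6 kcal/mol; 0.6 kcal/mol apart, inside the count's margin of 1.1 kcal/mol. With the class's median, -22.5 kcal/mol plus 3.9 kcal/mol, the estimate for this step, -18.6 kcal/mol, meets the computed value to the tenth; of the two the class's rule lands nearer.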